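`COc1cccc(-c2ccc(-[c:8]3[n:9][s:7][c:3](=O)[o:5]3)o2)c1`

Reacting atoms first: C8 carries a furan ring, joined through one of the two carbons next to the furan oxygen, and C3 carries a carbonyl oxygen outside its ring. The whole step as drawn: `COc1cccc(-c2ccc(-[c:8]3[n:9][s:7][c:3](=O)[o:5]3)o2)c1>>COc1cccc(-c2ccc([C:8]#[N+:9][S-:7])o2)c1.O=[C:3]=[O:5]`. As drawn, from left to right, this step is a loss of carbon dioxide from a 1,3,4-oxathiazol-2-one to a nitrile sulfide.

Left side, one molecule, with no formal charges. It has a five-membered ring at one end of the chain of rings. Going round that ring, C8 is bonded to N9, N9 to S7, S7 to C3, C3 to O5, and O5 back to C8. The other furan carbon next to the furan oxygen bears a phenyl ring, and that phenyl ring has a methoxy group meta to the furan link.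

Right side, two molecules. The first is the nitrile sulfide, which ends in a chain of three atoms on the furan: C8 is drawn with a triple bond to N9, and N9 with a single bond to S7. N9 bears a formal plus charge and S7 a formal minus charge, and S7 has no other partner. The second molecule is carbon dioxide, with C3 between O5 and the carbonyl oxygen, double bonds to both.

Two bonds break: C8-O5 and S7-C3. That opens the ring and splits it into two fragments, C8, N9 and S7 in one, C3 and O5 in the other. C3-O5 rises to a double bond. No two atoms that start apart are joined on the product side.

A reaction energy is the difference between the separate, relaxed molecules of the two sides; both levels are run on one set of geometries, from B3LYP-D3(BJ)/def2-SVP; the comparison is of electronic energies in the gas phase. From B3LYP-D3(BJ)/def2-SVP to B3LYP-D3(BJ)/def2-TZVP this step's reaction energy goes from 13.3 kcal/mol to 11.1 kcal/mol: the reaction energy shifts by -2.2 kcal/mol. Over 261 counted steps of this class, the shift has its median at -2.9 kcal/mol; -3.2 kcal/mol to -2.2 kcal/mol holds eight of ten; among those counted, this step lies at the upper end of that span. Given a further step of the class, the class's rule gives that step's reaction energy at B3LYP-D3(BJ)/def2-TZVP as the one at B3LYP-D3(BJ)/def2-SVP less 2.9 kcal/mol, with a margin of 0.7 kcal/mol, as far as that span reaches from the median; that margin is on the change of level alone. This step by the rule: 13.3 kcal/mol less 2.9 kcal/mol comes to 10.4 kcal/mol, against 11.1 kcal/mol at B3LYP-D3(BJ)/def2-TZVP; the difference, 0.7 kcal/mol, is inside the margin. B3LYP-D3(BJ)/def2-TZVP puts this step's reaction energy too low: on the same geometries ωB97M-V/def2-TZVP gives +21.9 kcal/mol.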